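The forecaster had the drawn structures, the list of bonds that change, the level and the medium to go on, and it had no energy and no distance from the calculation. This is the reaction it looked at: `O=C[C:3]1=[C:8](Cl)[CH2:2][O:5][C:1](=O)[CH2:4]1>>O=C[C:3]([C:8](Cl)=[CH2:2])=[CH2:4].O=[C:1]=[O:5]`. As drawn, from left to right, this step is a retro-hetero-Diels-Alder loss of carbon dioxide from a 3,6-dihydro-2-pyranone to a diene.

Read as a drawing, the left side is a six-membered ring made of C1, O5, C2, C8, C3 and C4. C1 carries the carbonyl oxygen and is joined to the ring oxygen O5. C8 carries the chlorine, C3 carries the formyl group, and these two atoms share the one ring double bond. Two ring bonds break, C2-O5 and C4-C1, and C1 leaves with O5 as carbon dioxide. C4-C3 rises to a double bond, C8-C2 rises to a double bond, O5-C1 rises to a double bond, and C3-C8 drops to a single bond. The right side is therefore a diene with the chlorine still on C8 and the formyl group still on C3, plus carbon dioxide. None of that gives a height for the pass or a distance at the top of it.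

The forecaster reasoned that C2-O5 would be the weaker and the more polar of the two breaking bonds. It expected the carbonyl at C1 to take up the electron density pushed onto O5. It also thought that C2 could tolerate positive character next to the chlorine-bearing C8. On the other side it mistakenly thought that C4 should develop enolate-like character in conjugation with the formyl group on C3, and so expected a lower cost of stretching C4-C1, but a negative charge on C4 can spread to C8 and not into the formyl group, which sits on the middle carbon of that allyl unit. The forecaster guessed a carbon-carbon distance at the transition state that would exceed the carbon-oxygen distance. The formyl group and the chlorine should help the emerging diene conjugation and should bring the barrier down somewhat. The forecaster argued that losing carbon dioxide from such a ring would still be demanding. Two ring bonds would have to stretch before the new double bonds paid anything back. The forecaster inferred one figure for the barrier from that balance. The forecaster assumed a modest electronic energy change for the loss of carbon dioxide, and it expected a transition state roughly midway between the two ends.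

Now to the calculation, starting with the carbon-carbon bond of the ring. The computed path opens with a C4-C1 distance of 1.52 Å at the reactant end of the path and arrives at a C4-C1 distance of 1.80 Å at the transition state. The forecast of 2.25 Å for C4-C1 was 0.45 Å too long. For the ring oxygen, the same path runs from a C2-O5 distance of 1.42 Å at the reactant end of the path to a C2-O5 distance of 2.15 Å at the transition state. The forecast of 2.10 Å for C2-O5 was 0.05 Å too short, which counts as a hit.

The motion that takes the ring apart carries a single imaginary frequency of 622i cm-1. Within that motion, of the stretching of the two breaking bonds in the imaginary mode, C4-C1 makes up 66%. The path runs in one stage.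

How far has each bond come? By bond order is meant the Wiberg bond order in the IAO basis, by charge the IAO charge, at B3LYP-D3(BJ)/def2-SVP. The bond order of C4-C1 at the transition state, 0.58, is larger than that of C2-O5, 0.30. Around the ring the optimised structure has a C4-C3 bond order of 1.29 at the transition state and a C8-C2 bond order of 1.47. The departing carbon dioxide unit has an O5-C1 bond order of 1.51, and the old ring double bond has a C3-C8 bond order of 1.34. Counted as progress, C4-C1 has made 40% of its change in bond order, and C2-O5 has made 68% of its change in bond order. C2-O5 is further along than C4-C1 at the transition state, and along the path C2-O5 changes before C4-C1. On average the two breaking bonds stand at 54% of their change in bond order at the transition state. The blind forecast that the transition state would be central holds: the transition state is central.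

That leaves the energy. Unless something else is named, an energy here is an electronic energy at ωB97M-V/def2-TZVP on geometries from B3LYP-D3(BJ)/def2-SVP in the gas phase, and a barrier is counted from the minimum at the reactant end of the path. For the whole step the calculation has a 1.4 kcal/mol reaction energy in electronic energy between the minima at the two ends of the path at ωB97M-V/def2-TZVP//B3LYP-D3(BJ)/def2-SVP in the gas phase. Next comes the height of the pass. Keeping the structures of the saddle point and of the minima on both sides as B3LYP-D3(BJ)/def2-SVP gave them, the barrier in electronic energy above the minimum at the reactant end of the path in the gas phase is 47.2 kcal/mol at B3LYP-D3(BJ)/def2-SVP, 55.8 kcal/mol at M06-2X/6-31G(d), 53.0 kcal/mol at PBE0-D3(BJ)/def2-SVP, 51.1 kcal/mol at ωB97X-D/6-311+G(d,p) and 53.1 kcal/mol at ωB97M-V/def2-TZVP. The blind forecast of 39.0 kcal/mol for the barrier in electronic energy above the minimum at the reactant end of the path at ωB97M-V/def2-TZVP//B3LYP-D3(BJ)/def2-SVP in the gas phase was 14.1 kcal/mol too low.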